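`O=[C:7]1[O:8][CH2:2][CH:5]=[CH:3][C@@H:4]1Cc1ccccc1>>O=[C:7]=[O:8].c1ccc(C/[CH:4]=[CH:3]/[CH:5]=[CH2:2])cc1`

`C[Si](C)(C)C[C@H:4]1[CH:3]=[CH:5][CH2:2][O:8][C:7]1=O>>C[Si](C)(C)C/[CH:4]=[CH:3]/[CH:5]=[CH2:2].O=[C:7]=[O:8]`

The pair shown is made of two reactions of a single class: from left to right as drawn, a retro-hetero-Diels-Alder loss of carbon dioxide from a 3,6-dihydro-2-pyranone to a diene each time.

Single change between the two: the group on C4 is a benzyl group in the benzyl member and a (trimethylsilyl)methyl group in the (trimethylsilyl)methyl member. Left-hand side, each time: one molecule, a six-membered ring holding a ring oxygen, a carbonyl carbon and one carbon-carbon double bond. Right-hand side, each time: two molecules, carbon dioxide and an open-chain diene. Ring atoms in order, for my own use: C7, O8, C2, C5, C3, C4, then back to C7. The bond changes are the same for both members. C4-C7 and C2-O8 break, which opens the ring and leaves C7, O8 and the carbonyl oxygen as carbon dioxide. O8-C7 rises to a double bond. In the chain, C4-C3 and C5-C2 each rise to a double bond, and C3-C5 drops to a single bond. C4, C3, C5 and C2 make up the diene, with C2 an unsubstituted methylene end. The changed group sits directly on C4, an atom whose bonds change, on both sides. On the left, C4 is the ring carbon bonded to C7; on the right, it is the diene end opposite C2.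

Both reaction energies are defined alike: the difference between the separate, relaxed molecules of the two sides, with the left-hand side subtracted; at neither level is a structure relaxed again: reactants and products stand as optimised at B3LYP-D3(BJ)/def2-SVP; gas phase and electronic energy are common to the four reaction energies; lower means more negative or less positive, and a lower member is named only where the two differ by more than 1.0 kcal/mol.

Taken at B3LYP-D3(BJ)/def2-SVP, the reaction energy is 0.2 kcal/mol in the benzyl member's case and -0.9 kcal/mol in the (trimethylsilyl)methyl member's; the two differ by 1.1 kcal/mol, with the (trimethylsilyl)methyl member the lower.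

The benzyl member has a reaction energy of -0.1 kcal/mol at ωB97M-V/def2-TZVP, the (trimethylsilyl)methyl member one of -1.6 kcal/mol: a difference of 1.5 kcal/mol, and the (trimethylsilyl)methyl member lies lower.

The difference, the (trimethylsilyl)methyl member's reaction energy less the benzyl member's, is what a formal exchange would cost or give: the (trimethylsilyl)methyl member's reaction forwards together with the benzyl member's backwards.

From B3LYP-D3(BJ)/def2-SVP to ωB97M-V/def2-TZVP, -0.3 kcal/mol is the shift of the benzyl member's reaction energy and -0.7 kcal/mol that of the (trimethylsilyl)methyl member's; with its sign, the difference is -1.1 kcal/mol before and -1.5 kcal/mol after the change, 0.4 kcal/mol apart.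

In this class, where 387 pairs of 306 reactions are counted, one reaction energy shifts by 1.3 kcal/mol and a pair's difference by 0.4 kcal/mol (median sizes); in eight pairs out of ten the difference changes by 1.2 kcal/mol at most; for the 285 pairs that can be ranked at B3LYP-D3(BJ)/def2-SVP, the ranking at ωB97M-V/def2-TZVP is the same in 254, reversed in none and too close to call in 31; this pair is part of that count.

For one more pair from the class, take the difference at ωB97M-V/def2-TZVP to be its value at B3LYP-D3(BJ)/def2-SVP: within 1.2 kcal/mol of that value eight times out of ten; of the 285 ranked pairs the ranking survives in 254; for a single reaction energy the median shift is 1.3 kcal/mol, two times the difference's 0.4 kcal/mol or more; the accuracy of either level is not what these counts test.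

Held against that rule, this pair's difference changes by 0.4 kcal/mol, within the rule's 1.2 kcal/mol; and the (trimethylsilyl)methyl member keeps the lower reaction energy from B3LYP-D3(BJ)/def2-SVP to ωB97M-V/def2-TZVP.

How often such an estimate holds was counted on some computed cases of the class; for further cases it may hold less often.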